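The forecaster thought first of a nitrogen turning on its own vinyl group. The starting material is `CC(=O)[NH:5][CH:2]=[CH2:9]`. N5 carries an acetyl group and a hydrogen and is bonded to C2, and C2 is double-bonded to the methylene carbon C9. In the product `CC(=O)[N@@H+:5]1[CH2:9][CH-:2]1` the N5-C9 bond forms, so a ring of three atoms closes. As drawn, N5 now bears a positive formal charge and C2 a negative one.

The forecaster reasoned that the lone pair on nitrogen would be shared with the carbonyl and the vinyl group and would have to be pulled away from both. It reasoned that this should make the nitrogen a poor nucleophile. The forecaster argued that the end carbon of the vinyl group should be rich in electrons and would resist taking on still more. The forecaster pictured a product with separated charges in a small ring and expected no help from any surrounding medium. It reasoned that the acetyl group would draw density from the positive nitrogen and should make matters worse. The product was expected to lie high above the starting material, and the barrier was expected to lie higher still. From this climb the forecaster inferred that the transition state should look like the product, with the ring close to shut. The forming bond was expected to be stretched only somewhat beyond the usual length of a ring bond of this kind.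

Now to the calculation, geometry first. At the saddle point the reacting atoms make a ring of three atoms, and the optimised structure has N5-C9 at 1.75 Å at the transition state. The end of the path then has N5-C9 at 1.49 Å at the product end of the path. On that distance, the blind forecast of 1.70 Å for N5-C9 at the transition state is 0.05 Å shorter than the calculated value and counts as a hit.

How far have the bonds come at that point? A word on conventions: the charges are IAO charges and the bond orders are of Wiberg's kind, in the IAO basis. The saddle point shows N5-C9 with a bond order of 0.61 at the transition state and C2-C9 with a bond order of 1.28. The bond that was already in place appears as N5-C2 with a bond order of 0.90. For the new bond, N5-C9 has covered 66% of the way to its product bond order. The methylene carbon starts with a charge of -0.36 e on C9 at the reactant end of the path and has a charge of -0.08 e on C9 at the transition state. The nitrogen goes from a charge of -0.29 e on N5 at the reactant end of the path to a charge of -0.19 e on N5 at the transition state. As for the course of the path, the path has a single stage. The blind forecast that the transition state would be late holds: the transition state is late.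

That leaves the energies. Here unless something else is named, an energy here is an electronic energy at B3LYP-D3(BJ)/def2-SVP in the gas phase, and a barrier is counted from the minimum at the reactant end of the path. From end to end the calculation finds a 79.3 kcal/mol reaction energy in electronic energy between the minima at the two ends of the path at B3LYP-D3(BJ)/def2-SVP in the gas phase. The ring closure has a barrier of 87.2 kcal/mol in electronic energy above the minimum at the reactant end of the path at B3LYP-D3(BJ)/def2-SVP in the gas phase. Regarding this height, the blind forecast of 75.0 kcal/mol for the barrier in electronic energy above the minimum at the reactant end of the path at B3LYP-D3(BJ)/def2-SVP in the gas phase lies 12.2 kcal/mol under the calculated value.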